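`C[C:6]#[N+:8][O-:1].C[C:4](C)=[CH:2]C=O`

How does the barrier of the cycloaddition of the nitrile oxide `C[C:6]#[N+:8][O-:1]` to a trisubstituted alkene respond when the group on C2 is changed from chloro to formyl?

Start with the structures as drawn. In both members the alkene has a double bond between C4 and C2. C4 carries two methyl groups, and C2 carries one hydrogen and the group that varies: a formyl group in `C[C:4](C)=[CH:2]C=O` and a chlorine in `C[C:4](C)=[CH:2]Cl`. Two bonds form, C6-C4 and O1-C2, and they close a ring of five atoms made up of C6, N8, O1, C2 and C4. The varied group therefore sits directly on an atom that gains a bond, and C4 lies next to it.

The forecaster reasoned that the filled orbital of the dipole would feed into the empty orbital of the alkene. It argued that an electron-withdrawing group on the alkene should therefore lower the barrier. Chlorine on C2 should lower that empty orbital only modestly. A formyl group conjugated with the double bond should pull the orbital down substantially, and it should place a large coefficient on C4. The forecaster reasoned that this coefficient would suit C6, mistaking that carbon for the nucleophilic end, which in a nitrile oxide is the oxygen. The forecaster concluded that the formyl member would have the lower barrier, and it judged how wide the gap would be.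

Unless something else is named, an energy here is an electronic energy at ωB97M-V/def2-TZVP on geometries from B3LYP-D3(BJ)/def2-SVP in the gas phase, and a barrier is counted from the separated molecules. Now the two barriers. The blind forecast that the formyl member would have the lower barrier holds: the barrier in electronic energy above the separated molecules at ωB97M-V/def2-TZVP//B3LYP-D3(BJ)/def2-SVP in the gas phase for the chloro member, 18.9 kcal/mol, is higher than that for the formyl member, 15.9 kcal/mol. The size of the gap comes next: the blind forecast of 3.0 kcal/mol for the gap by which the formyl member would lie below the other, both barriers taken in electronic energy above the separated molecules at ωB97M-V/def2-TZVP//B3LYP-D3(BJ)/def2-SVP in the gas phase, came out exactly right, which counts as a hit. In the calculation, the barrier in electronic energy above the separated molecules at ωB97M-V/def2-TZVP//B3LYP-D3(BJ)/def2-SVP in the gas phase of the chloro member lies 3.0 kcal/mol above that of the formyl member.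

Turn now to the two transition states. The bond orders are of Wiberg's kind, in the IAO basis and the charges are IAO charges, at B3LYP-D3(BJ)/def2-SVP. The varied group stands on C2. The bonds to ask about are O1-C2, which closes on that atom, and then C6-C4. For these bonds, the two members are about the same in the share of its change in bond order that C6-C4 has made, the share of its change in bond order that O1-C2 has made and the charge on C6, all at the transition state. At the transition state of the formyl member, C6-C4 is further along than O1-C2. Along the path, the transition state is early in both members.

The step ends in the ring products `CC1=NO[C@@H](C=O)C1(C)C` and `CC1=NO[C@@H](Cl)C1(C)C`. For these two products, the reaction energy in electronic energy between the separate, relaxed molecules of the two sides at ωB97M-V/def2-TZVP//B3LYP-D3(BJ)/def2-SVP in the gas phase for the chloro member, -49.3 kcal/mol, is lower than that for the formyl member, -44.1 kcal/mol.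

Back at the transition states, the charges remain, beginning with the two atoms of O1-C2. The charge on O1 at the transition state of the formyl member, -0.29 e, is more positive than that at the transition state of the chloro member, -0.32 e. At the atom that bears the varied group, the charge on C2 at the transition state of the chloro member, -0.13 e, is more positive than that at the transition state of the formyl member, -0.18 e. The remaining alkene atom is C4, which bears the two methyl groups and meets C6. The charge on C4 at the transition state of the chloro member, 0.00 e, is more negative than that at the transition state of the formyl member, 0.05 e.

Does the charge on C4 go along with the barrier here?

In this pair the lower barrier in electronic energy above the separated molecules at ωB97M-V/def2-TZVP//B3LYP-D3(BJ)/def2-SVP in the gas phase goes with the more positive charge on C4 at the transition state.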